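`n1(c([nH]cc1)=S)-c1c(cc(Cn2nc(oc2=O)-c2ccc(C(F)(F)F)cc2)c(OC[CH:4]=[CH2:8])[c:6]1)Cl`

A: Look at C6 in the drawn step, `n1(c([nH]cc1)=S)-c1c(cc(Cn2nc(oc2=O)-c2ccc(C(F)(F)F)cc2)c(OC[CH:4]=[CH2:8])[c:6]1)Cl>>c1(c2[c:6](c(c(c1)Cl)-n1c([nH]cc1)=S)[CH2:8][CH:4]CO2)Cn1c(=O)oc(n1)-c1ccc(C(F)(F)F)cc1`. C6 bears the radical. One ring neighbour carries the oxygen of the allyl ether, and the other carries a nitrogen of the five-membered thione ring. C8 is the terminal methylene of the allyl group, and C4 is its inner alkene carbon.

B: Which bonds change?

A: The new bond C8-C6 forms, and C8-C4 falls to a single bond. In the product, C4 bears the radical.

The step is an attack of an aryl radical on an allyl group that closes a six-membered ring.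

B: What would one expect from these structures alone?

A: The forecaster reasoned that an aryl radical would be very reactive and poorly stabilized. It argued that a weak pi bond would give way to a strong sigma bond, so the step should release much energy. It expected an early transition state with the forming bond remaining long. The forecaster thought the short tether would make the approach costlier because the chain would have to fold. It thought the tether might draw the forming bond slightly tighter. The forecaster judged that the other groups would have only minor effects. It concluded that the barrier should reflect the reactive radical and the tether together.

B: How far apart are the two carbons of the new bond at the transition state?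

A: The optimised structure has C8-C6 at 2.35 Å at the saddle, against C8-C6 measuring 1.51 Å at the path's product end.

The blind guess of 2.30 Å for C8-C6 at the saddle point ended up 0.05 Å too short.

B: And the alkene bond?

A: The computation gives a C8-C4 length of 1.32 Å at the path's start, C8-C4 measuring 1.34 Å in the transition structure and C8-C4 measuring 1.48 Å at the path's product end.

B: How high is the climb?

A: Both geometries and energies were obtained with the neural network potential OrbMol v2. The zero is the minimum on the reactant side, in gas-phase electronic energy. The closure has a barrier that comes to 9.7 kcal/mol. The path began from a single starting conformer.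

The blind guess of 8.5 kcal/mol for the barrier turned out 1.2 kcal/mol too low.

B: And the energy of the whole step?

A: The calculation arrives at a reaction energy that comes to -38.1 kcal/mol from the first minimum to the last. The potential mimics ωB97M-V in def2-TZVPD.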